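Which way round does the new ring close when `C#[N+][S-]` meets `N#CCC1=CCCCC1`, and can the calculation tell the two ways apart?

That is a good question, and we should begin with what the two ways have in common. Both start from the same pair of molecules. In `[CH:7]#[N+:4][S-:8]` the atoms C7, N4 and S8 stand in a row, with a hydrogen on C7, the formal positive charge on N4 and the formal negative charge on S8. In `N#CC[C:1]1=[CH:5]CCCC1` the atoms C1 and C5 are the two ends of the double bond. C1 carries the cyanomethyl group and C5 carries a hydrogen. The ring of that molecule, as drawn, has six members.

Now look at the ends. C7 and S8 close the row, C1 and C5 close the double bond, and each end of the row takes one end of the double bond. Whichever way this happens, two new bonds form in the same step. C1-C5 drops to a single bond, and C7-N4, drawn triple at the start, is drawn double at the end. Each product, as drawn, holds a new five-membered ring fused to the six-membered one.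

The fork lies in the pairing alone. One way is `[CH:7]#[N+:4][S-:8].N#CC[C:1]1=[CH:5]CCCC1>>N#CC[C@:1]12CCCC[C@H:5]1[S:8][N:4]=[CH:7]2`, where C7-C1 and S8-C5 form. The other way is `[CH:7]#[N+:4][S-:8].N#CC[C:1]1=[CH:5]CCCC1>>N#CC[C@:1]12CCCC[C@H:5]1[CH:7]=[N:4][S:8]2`, where C7-C5 and S8-C1 form. In the one product the carbon with the cyanomethyl group is bonded to C7, and in the other it is bonded to S8. The cyano group itself is drawn alike on all sides.

So we have two questions for each way. What do the new bonds look like at its transition state, and what barrier does it have?

Start with the pairing that joins C7 to C1. The optimised structure has 2.16 Å for C7-C1 and 2.84 Å for S8-C5 at the transition state of the cyanomethyl-bearing carbon at carbon path. We need a yardstick for bonds in the making: bond orders are Wiberg bond orders in the IAO basis, at B3LYP-D3(BJ)/def2-SVP. On average the two forming bonds stand at 31% of their change in bond order at the transition state of the cyanomethyl-bearing carbon at carbon path, with a synchronicity of 0.91 at the transition state of the cyanomethyl-bearing carbon at carbon path.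

Turn now to the pairing that joins C7 to C5. Here the calculation has 2.18 Å for C7-C5 and 2.85 Å for S8-C1 at the transition state of the cyanomethyl-bearing carbon at sulfur path. On average the two forming bonds stand at 27% of their change in bond order, with a synchronicity of 0.85 at the transition state of the cyanomethyl-bearing carbon at sulfur path.

How high are the barriers? Energies are given in electronic energy at ωB97M-V/def2-TZVP//B3LYP-D3(BJ)/def2-SVP in the gas phase, unless something else is named, and a barrier is counted from the separated molecules. For our pair of paths, the barrier in electronic energy above the separated molecules at ωB97M-V/def2-TZVP//B3LYP-D3(BJ)/def2-SVP in the gas phase on the cyanomethyl-bearing carbon at carbon path, 11.3 kcal/mol, and that on the cyanomethyl-bearing carbon at sulfur path, 12.1 kcal/mol, are about the same. What gap separates them? The barrier in electronic energy above the separated molecules at ωB97M-V/def2-TZVP//B3LYP-D3(BJ)/def2-SVP in the gas phase of the cyanomethyl-bearing carbon at sulfur path and that of the cyanomethyl-bearing carbon at carbon path lie 0.8 kcal/mol apart, which counts as about the same. And the verdict? The cyanomethyl-bearing carbon at carbon path and the cyanomethyl-bearing carbon at sulfur path lie too close to name a winner.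

What sets the two transition states apart? Take the progress of the new bonds: the mean share of their change in bond order that the two forming bonds have made at the transition state of the cyanomethyl-bearing carbon at carbon path, 31%, and that at the transition state of the cyanomethyl-bearing carbon at sulfur path, 27%, are about the same. Next comes synchronicity: the synchronicity at the transition state of the cyanomethyl-bearing carbon at carbon path, 0.91, is larger than that at the transition state of the cyanomethyl-bearing carbon at sulfur path, 0.85. Where do they stand along their paths? The transition state is early in both paths.

What of the two products? The reaction energy in electronic energy between the separate, relaxed molecules of the two sides at ωB97M-V/def2-TZVP//B3LYP-D3(BJ)/def2-SVP in the gas phase on the cyanomethyl-bearing carbon at sulfur path, -52.8 kcal/mol, is lower than that on the cyanomethyl-bearing carbon at carbon path, -51.4 kcal/mol.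

Last comes the pair of barriers from the geometry calculations: the barrier in electronic energy above the separated molecules at B3LYP-D3(BJ)/def2-SVP in the gas phase on the cyanomethyl-bearing carbon at carbon path, 5.9 kcal/mol, and that on the cyanomethyl-bearing carbon at sulfur path, 6.8 kcal/mol, are about the same.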